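Bonds to make and break in `C=[C:4](O)[C:6](N)(O)[C-:2]=[NH2+:8]>>C=[C:4](O)/[C:2]([NH2:8])=[C:6](\N)O`: C2-C4 forms, C6-C4 breaks. The steps of one class all share one pattern of changing bonds between the same elements; in this step a carbon-carbon bond forms, a carbon-carbon bond breaks, a carbon-carbon single bond becomes a double bond and a carbon-nitrogen double bond becomes a single bond; the members are steps that start from one molecule, taken from a public data set and computed anew. Membership goes by the changing bonds and by which of them share an atom, not by what else the molecule bears; the largest member has 10 non-hydrogen atoms. The reactant is an open chain: a methylene end, then C4, C6, C2 and N8. C4 carries a hydroxyl group and is double-bonded to the methylene carbon. C6 has four neighbours: C4, C2, an amino group and a hydroxyl group. C2 has no hydrogen, bears the formal negative charge and is double-bonded to N8. N8 carries two hydrogens and the formal positive charge. The two formal charges sit on neighbouring atoms, and the molecule is neutral overall. In the step, C4 passes from C6 to C2, taking its hydroxyl group and methylene end with it. C2-N8 drops to a single bond and C6-C2 rises to a double bond. At the saddle point the three carbons C2, C4 and C6 form a ring, and N8 lies outside it. The product is an uncharged open-chain diene. C2 now bears C4 and the amino group of N8, and its new double bond runs to C6, which bears an amino group and a hydroxyl group. Counted from the minimum at the reactant end of the path: electronic energies, gas phase, geometries from B3LYP-D3(BJ)/def2-SVP throughout. Between M06-2X/def2-TZVP and ωB97M-V/def2-TZVP this step's barrier moves by +2.2 kcal/mol: from 28.0 kcal/mol to 30.2 kcal/mol. Eight of ten of the 137 steps of its class computed alike show a move between +1.2 kcal/mol and +2.8 kcal/mol, with a median of +2.1 kcal/mol: this step lies inside that span. A next step of this class computed alike: its barrier at M06-2X/def2-TZVP plus the class's median, give or take 0.9 kcal/mol, is what to expect at ωB97M-V/def2-TZVP: it held in eight of ten or more of these steps. Two distances for this step: 2.2 kcal/mol between its barriers at M06-2X/def2-TZVP and at ωB97M-V/def2-TZVP as they stand, 0.1 kcal/mol once the median is added (30.1 kcal/mol): the latter is within the allowance. This step is itself among the 137 steps counted.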